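`C[Si](C)(C)C[C:3]([N-:8][N+:9]#[C:4]C)=[O:7]`

Student: Which bonds change when this molecule closes to a ring, and where along the path does the barrier come?

Tutor: Good question, so let us take it slowly and begin with the bonds. One bond has to be made, C4-O7, and the drawing has no bond that breaks outright. Here is the step as drawn, with the reacting atoms labelled: `C[Si](C)(C)C[C:3]([N-:8][N+:9]#[C:4]C)=[O:7]>>C[Si](C)(C)C[c:3]1[n:8][n:9][c:4](C)[o:7]1`. As drawn, from left to right, this step is a ring closure of an N-acyl nitrile imine to a 1,3,4-oxadiazole.

Now read the left side one atom at a time. C3 carries a double bond to O7, a single bond to N8 and a methylene carbon. That methylene carbon is bonded to a silicon with three methyl groups, and none of these bonds to silicon is drawn any differently on the right. N8 holds the formal negative charge and N9 the formal positive charge. N9 is joined to C4 by a triple bond, and C4 carries a methyl group. So O7, C3, N8, N9 and C4 form an open chain, with O7 at one end and C4 at the other.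

The ring on the right has five members: two nitrogens side by side, one oxygen and two carbons. Going round it, the atoms run O7, C3, N8, N9, C4 and back to O7. The formal charges are gone on that side. In the drawing of the ring, C3-O7 drops to a single bond and N8-C3 rises to a double bond. C4-N9 is drawn triple on the left and stands as a ring bond on the right. C4-O7 is the bond to watch along the path.

To walk that path, note that barriers are counted from the minimum at the reactant end of the path; unless something else is named they are given in electronic energy, in the gas phase, at B3LYP-D3(BJ)/def2-SVP. Likewise, by bond order is meant the Wiberg bond order in the IAO basis, by charge the IAO charge.

Look at C4 and O7 in the calculation: at 2% of the stretch of the path in which the bonds change the electronic energy at B3LYP-D3(BJ)/def2-SVP in the gas phase is 5.6 kcal/mol above the minimum at the reactant end of the path, with C4-O7 at 2.56 Å (bond order 0.10). Where does the transition state lie? The transition state lies at 25% of the stretch of the path in which the bonds change. How high is the barrier? The path has a 6.5 kcal/mol barrier in electronic energy above the minimum at the reactant end of the path at B3LYP-D3(BJ)/def2-SVP in the gas phase. Beside it stands a 4.7 kcal/mol barrier in electronic energy above the minimum at the reactant end of the path at ωB97M-V/def2-TZVP//B3LYP-D3(BJ)/def2-SVP in the gas phase. How far has the bond change come at the transition state? Judged by how far the bond change has come at the transition state, 15% (under 40% early, over 60% late), the transition state is early; the per cent of the stretch says where it lies on the way, which is another measure.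

And where does the new bond between C4 and O7 reach half of its change? C4-O7 reaches half of its change at 61% of the stretch of the path in which the bonds change. Along the path the bonds change in one stage.

Now look again at C4 and O7: at 97% of the stretch of the path in which the bonds change the electronic energy at B3LYP-D3(BJ)/def2-SVP in the gas phase is 23.0 kcal/mol below the minimum at the reactant end of the path, with C4-O7 at 1.48 Å (bond order 0.98). At 97% of that stretch the path is not yet at its end: the energy there lies 8.9 kcal/mol above the minimum at the product end of the path. The step has a reaction energy in electronic energy between the minima at the two ends of the path at B3LYP-D3(BJ)/def2-SVP in the gas phase that comes to -31.9 kcal/mol. This step's reaction energy is better taken from ωB97M-V/def2-TZVP, which on the same geometries gives -40.4 kcal/mol.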